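In `COC(=O)[N-:3][N+:4](C)=[CH2:9].C/[CH:1]=[CH:7]/[N+](=O)[O-]>>COC(=O)[N:3]1[N:4](C)[CH2:9][C@@H:1](C)[C@@H:7]1[N+](=O)[O-]`, a methoxycarbonyl group sits on N3, a methyl group on the neighbouring N4, a methyl group on C1 and a nitro group on C7, while C9 carries two hydrogens. As drawn, from left to right, this step is a 1,3-dipolar cycloaddition of an azomethine imine to an alkene. The azomethine imine `[CH2:9]=[N+:4](C)[N-:3]C(=O)OC` is an open chain of three atoms: N3 bears the formal negative charge, N4 bears the formal positive charge, and N4 is doubly bonded to the methylene end, C9. The alkene `C/[CH:1]=[CH:7]/[N+](=O)[O-]` is drawn trans, and its double bond joins C1 to C7. The product side holds one molecule, `COC(=O)[N:3]1[C@@H:7]([N+](=O)[O-])[C@H:1](C)[CH2:9][N:4]1C`, with a five-membered ring in the sequence N3, N4, C9, C1, C7. Two bonds are new there: C9-C1 joins the methylene end of the azomethine imine to the methyl-bearing alkene carbon, and N3-C7 joins the negatively charged nitrogen to the nitro-bearing alkene carbon. The C9-N4 double bond drops to a single bond, and the C1-C7 double bond drops to a single bond. N3 and N4 carry no formal charge on the product side. C7 holds two nitrogens, N3 in the ring and the nitro nitrogen, and C1 and C7 are both drawn as stereocentres. By reaction energy is meant the difference between the separate, relaxed molecules of the two sides; the two levels differ in how the energy is computed, not in the structures: the geometries are those of B3LYP-D3(BJ)/def2-SVP; all energies are electronic energies in the gas phase. At B3LYP/def2-SVP this step's reaction energy is -43.3 kcal/mol; at B3LYP-D3(BJ)/def2-SVP it is -52.5 kcal/mol; the shift is -9.2 kcal/mol. For this class (494 counted steps), the median shift is -8.6 kcal/mol, with eight of ten between -10.2 kcal/mol and -7.3 kcal/mol; among those counted, this step lies inside that span. As to a further step of the class, take 8.6 kcal/mol off its reaction energy at B3LYP/def2-SVP to estimate the one at B3LYP-D3(BJ)/def2-SVP, allowing 1.6 kcal/mol, that span's farthest reach from its median; what the margin covers is the shift's spread among the counted steps, not the error of either level. For this step the rule yields -43.3 kcal/mol less 8.6 kcal/mol, that is -51.9 kcal/mol; at B3LYP-D3(BJ)/def2-SVP the calculation gives -52.5 kcal/mol; the two values lie 0.6 kcal/mol apart, inside the margin; taken over unchanged, the value at B3LYP/def2-SVP would lie 9.2 kcal/mol from the one at B3LYP-D3(BJ)/def2-SVP.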